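How do I read this step from its drawing alone, `C/[N:6]=[C:2](\c1ccncc1)[N-:4][N+:7]#[C:5]c1ccccc1>>C[n:6]1[c:2](-c2ccncc2)[n:4][n:7][c:5]1-c1ccccc1`, and what becomes of its barrier?

Take the groups at the reacting atoms one at a time, beginning with the reactant `C/[N:6]=[C:2](\c1ccncc1)[N-:4][N+:7]#[C:5]c1ccccc1`. A methyl group sits on N6, and N6 is joined by a double bond to C2. C2 carries the pyridyl ring, attached through the ring carbon opposite the pyridine nitrogen, and its remaining bond goes to N4. N4 bears the formal negative charge and is linked to N7, which bears the formal positive charge. N7 is joined by a triple bond to C5, and C5 carries the phenyl ring. N6 and C5 are the two ends of an open chain of five atoms.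

As drawn, from left to right, this step is a ring closure of an N-imidoyl nitrile imine to a 4H-1,2,4-triazole.

Now go through the changes patiently. The one bond that forms is C5-N6, between those two ends, and it closes a new ring. Write the product `C[n:6]1[c:2](-c2ccncc2)[n:4][n:7][c:5]1-c1ccccc1` with localised double bonds and compare it with the reactant. C2-N6 drops to a single bond. N4-C2 rises to a double bond. C5-N7 drops from a triple to a double bond. The new ring is five-membered. N6 now bears the methyl group, C2 and C5, while C5 bears the phenyl ring, N6 and N7. N4 and N7 carry no formal charge and no substituent.

The two barriers told here count from the reactant at its lowest located minimum; in this class one molecule passes through the saddle point; all at B3LYP-D3(BJ)/def2-SVP in the gas phase, the geometries and harmonic frequencies too. A barrier with zero-point energy is the electronic barrier plus the change in the energy that vibrations retain at absolute zero. This step's correction, -0.4 kcal/mol, is the barrier with zero-point energy, 4.1 kcal/mol, less the electronic barrier, 4.5 kcal/mol. Four in five corrections among 65 counted steps of this class fall between -0.6 kcal/mol and -0.4 kcal/mol; the median is -0.5 kcal/mol; the step told here lies at the upper end of that range. The class's lesson for a further step: electronic barrier less 0.5 kcal/mol for the barrier with zero-point energy; a margin of 0.1 kcal/mol covered at least four in five counted steps. What the median correction gives here, 4.0 kcal/mol, misses the computed 4.1 kcal/mol by 0.1 kcal/mol: inside the margin.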